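Question: for the step `C[C:5](O)=[O:1].C=[CH:8]C>>C=[C:8](C)[C:5](C)(O)[OH:1]`, what barrier do two kinds of calculation give, where does the step stand among its class, and what is to be allowed for on a next step of that class?

Two bonds have to be made, C5-C8 and O1-H8, and one has to be broken, C8-H8, while C5-O1 drops to a single bond.

A class means here the same pattern of bonds that form, break or change their order, between the same elements; its members are steps of two public data sets, computed anew.

One reactant, `C[C:5](=[O:1])O`, is acetic acid. Its carboxyl carbon is C5, which carries a double bond to O1, a hydroxyl group and a methyl group. The other reactant, `C=[CH:8]C`, is propene. C8 is the middle carbon of its chain of three: it carries a double bond to a methylene end, a methyl group and H8, its one hydrogen. The reacting atoms are therefore C5 and O1 of the acid, and C8 and H8 of the propene. Neither molecule bears a formal charge, and the product bears none either.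

The step is an addition of C8-H8 across the carbon-oxygen double bond of the acid: two molecules give one, and no atom is lost. C8 joins C5, and H8 joins O1. At the saddle point, the four reacting atoms form a ring. The hydroxyl group and the methyl group on C5 stay in place through the step, as do the methyl group on C8 and its double bond to the methylene end.

In the product `C=[C:8](C)[C:5](C)(O)[OH:1]`, C5 now bears two hydroxyl groups, one of them new and made of O1 and H8, together with its methyl group and the new bond to C8. C8 bears C5 where H8 stood.

Electronic energies in the gas phase, barriers from the separated molecules; both levels on geometries from B3LYP-D3(BJ)/def2-SVP.

This step's barrier is 76.1 kcal/mol at M06-2X/def2-TZVP and 77.0 kcal/mol at ωB97M-V/def2-TZVP: it moves by +0.9 kcal/mol.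

Of its class 89 steps are computed alike: for them that move has a median of +0.6 kcal/mol, and eight of ten lie between -0.9 kcal/mol and +1.2 kcal/mol: this step lies inside that span.

For a next step of this class computed alike: add the class's median to the barrier at M06-2X/def2-TZVP and allow for 1.5 kcal/mol: in eight of ten or more of these steps the sum lay that near the barrier at ωB97M-V/def2-TZVP.

For this step too the sum came within the allowance: 76.7 kcal/mol, 0.3 kcal/mol from its barrier at ωB97M-V/def2-TZVP; with nothing added the two barriers lie 0.9 kcal/mol apart; this step is one of the 89 steps counted.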